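Student: How high is the barrier for this ring closure, and what does the number depend on?

Tutor: Begin with the two molecules as drawn. In `N=[C:7]=[O:9]` the carbon C7 stands between two double bonds, one to an imino nitrogen that carries a hydrogen and one to O9. In `O[C:4]#[CH:6]` the carbon C4 bears a hydroxyl group and is joined by a triple bond to C6, which carries only a hydrogen. The product `[H]/N=[C:7]1/[O:9][CH:6]=[C:4]1O` is a ring of four atoms as drawn. To reach it, C4-C7 forms and C6-O9 forms. C7-O9 drops to a single bond, and C4-C6, triple at the start, is drawn double in the product. The hydroxyl group stays on C4, and the nitrogen stays outside the ring, still doubly bonded to C7. At the saddle point the reacting atoms C4, C6, O9 and C7 form a ring of four atoms.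

A barrier is always a barrier at some level, and here a convention is needed: unless something else is named, an energy here is an electronic energy at B3LYP-D3(BJ)/def2-SVP in the gas phase, and a barrier is counted from the separated molecules. The saddle point and both minima were optimised there, and every other level is a single point on those structures. What does the climb cost at the geometry's own level? The calculation gives a barrier in electronic energy above the separated molecules at B3LYP-D3(BJ)/def2-SVP in the gas phase that comes to 51.7 kcal/mol.

What part does the dispersion term play in that number? Leaving it out gives a barrier in electronic energy above the separated molecules at B3LYP/def2-SVP//B3LYP-D3(BJ)/def2-SVP in the gas phase that comes to 55.4 kcal/mol. Put as a difference, at B3LYP-D3(BJ)/def2-SVP, in electronic energy, the D3(BJ) dispersion term lowers the barrier, counted from the separated molecules, by 3.7 kcal/mol.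

What does the remaining level say of the same saddle point? There the result is a barrier in electronic energy above the separated molecules at M06-2X/def2-TZVP//B3LYP-D3(BJ)/def2-SVP in the gas phase that comes to 62.5 kcal/mol. Against the geometry's own level, going from B3LYP-D3(BJ)/def2-SVP to M06-2X/def2-TZVP//B3LYP-D3(BJ)/def2-SVP, in electronic energy in the gas phase, raises the barrier, counted from the separated molecules, by 10.8 kcal/mol.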